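The cyano member is drawn as `C[C:9]([CH3:2])=[CH:3][CH-:5][N+:6]#[C:8]C#N>>C[C:9](=[CH2:2])/[CH:3]=[CH:5]\[N:6]=[CH:8]\C#N`, the 4-pyridyl member as `C[C:9]([CH3:2])=[CH:3][CH-:5][N+:6]#[C:8]c1ccncc1>>C[C:9](=[CH2:2])/[CH:3]=[CH:5]\[N:6]=[CH:8]\c1ccncc1`. Taken from left to right as drawn, each of the two reactions is a [1,6] shift of hydrogen from a methyl group, cis to the dipole on the far carbon of the vinyl group, to the nitrile carbon of a C-vinyl nitrile ylide, giving a 2-azatriene.

Both reactions share one chain of six heavy atoms, C2, C9, C3, C5, N6 and C8, and the two members are alike at every labelled atom. On the left-hand side of each, C2 is a methyl carbon bearing H2, C9 is double-bonded to C3, C5 carries a formal negative charge, and N6 carries a formal positive charge and is triple-bonded to C8. The right-hand side of each is an azatriene without formal charges, and C2 is there a terminal methylene carbon. The right-hand side has the new bond H2-C8, and H2-C2 is lost. C2-C9 rises to a double bond, C3-C5 rises to a double bond, and C9-C3 drops to a single bond. The nitrogen-carbon triple bond of the left-hand side stands as a double bond on the right-hand side. The one group changed is the group on C8: a cyano group in the cyano member, and in the 4-pyridyl member a pyridine ring joined through the carbon opposite its ring nitrogen. On both sides that group is bonded directly to C8, at the end of the chain opposite C2, on the atom that bears H2 on the right-hand side.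

The reaction energies compared are electronic ones, for the gas phase; at neither level is a structure relaxed again: reactants and products stand as optimised at B3LYP-D3(BJ)/def2-SVP; for both members the reaction energy is taken between the reactant and the product, each at its lowest located minimum, right-hand side less left-hand side; lower means further towards the negative; at 1.0 kcal/mol or less apart, two reaction energies are too close to call. For the reaction energy at M06-2X/def2-TZVP the calculation returns -24.0 kcal/mol for the cyano member and -26.5 kcal/mol for the 4-pyridyl member; the two differ by 2.5 kcal/mol, with the 4-pyridyl member the lower. At ωB97M-V/def2-TZVP the reaction energy of the cyano member is -24.8 kcal/mol and that of the 4-pyridyl member -27.9 kcal/mol; the two differ by 3.1 kcal/mol, with the 4-pyridyl member the lower. The difference, the 4-pyridyl member's reaction energy less the cyano member's, is what a formal exchange would cost or give: the 4-pyridyl member's reaction forwards together with the cyano member's backwards. From M06-2X/def2-TZVP to ωB97M-V/def2-TZVP, -0.8 kcal/mol is the shift of the cyano member's reaction energy and -1.4 kcal/mol that of the 4-pyridyl member's; with its sign, the difference is -2.5 kcal/mol before and -3.1 kcal/mol after the change, 0.6 kcal/mol apart. From 113 reactions of this class 123 pairs were formed and counted: the median sizes are 1.0 kcal/mol for the shift of a reaction energy and 0.4 kcal/mol for the change of a difference; in eight pairs out of ten the change stays at 0.6 kcal/mol or less; ranking is possible at M06-2X/def2-TZVP for 85 pairs: at ωB97M-V/def2-TZVP the ranking comes out the same in 70, opposite in none, too close to call in 15; the pairs counted for the class include this pair. For a pair of the class that was not counted, take the difference at ωB97M-V/def2-TZVP to be its value at M06-2X/def2-TZVP: within 0.6 kcal/mol of that value eight times out of ten; the lower member stays the lower in 70 of 85 pairs that can be ranked; a difference changes by 0.4 kcal/mol in the median, a reaction energy on its own shifts by 1.0 kcal/mol: at least twice as much; whether either level is right in itself, these counts do not say. In this pair the difference changes by 0.6 kcal/mol, within the rule's 0.6 kcal/mol; the 4-pyridyl member stays the lower member, at M06-2X/def2-TZVP and at ωB97M-V/def2-TZVP.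

How often such an estimate holds was counted on some computed cases of the class; for further cases it may hold less often.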